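On seeing `CC(=O)O/[CH:3]=[CH:4]/[CH:8]=[CH2:6].FC[CH:1]=[O:2]>>CC(=O)O[C@@H:3]1[CH:4]=[CH:8][CH2:6][O:2][C@@H:1]1CF`, the first thought is of two molecules closing one six-membered ring. As drawn, from left to right, this step is a hetero-Diels-Alder reaction of a diene with a heterodienophile. Partner A is `[CH2:6]=[CH:8]/[CH:4]=[CH:3]/OC(C)=O`, which bears C3, C4, C6 and C8, and partner B is `[O:2]=[CH:1]CF`, which bears C1 and O2. As drawn, C3 bears the ester oxygen, and C1 is the carbonyl carbon of the aldehyde, next to the fluoromethyl group. C3-C1 and C6-O2 form, C4-C8 rises to a double bond, and C3-C4, C8-C6 and C1-O2 each drop to a single bond.

The forecaster mistakenly reasoned that the ester oxygen on C3 would push electron density onto that carbon, whereas such a donor enriches C4 and the far end of the diene, C6. It reasoned that the neighbouring fluoromethyl group would make C1 even more electrophilic. The forecaster expected the bonding interaction to be strongest in C3-C1 and expected this bond to be well advanced at the transition state. The forecaster expected C6-O2 to lag because oxygen should be a reluctant nucleophile toward an alkene carbon. It therefore expected a longer distance for C6-O2 than for C3-C1. The forecaster judged the carbonyl group a poor dienophile. It argued that bringing two molecules together should add an entropic penalty. The ester and fluoromethyl groups should lower the electronic part, though not dramatically. The forecaster concluded that these terms would set the free-energy barrier. The forecaster pictured one bond well formed and the other barely begun. It concluded that the transition state would lie in the central region of the path, neither reactant-like nor product-like.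

The geometry of the saddle point comes next. The optimised structure shows a C3-C1 distance of 2.10 Å at the transition state; the forecast of 2.05 Å for C3-C1 is 0.05 Å shorter than the calculated value and counts as a hit. For the bond to oxygen, the same structure has a C6-O2 distance of 1.97 Å. The forecast of 2.50 Å for C6-O2 is 0.53 Å longer than the calculated value. Ring closure leaves a C3-C1 distance of 1.54 Å at the product end of the path and a C6-O2 distance of 1.41 Å.

How far have the bonds come at this point? By bond order is meant the Wiberg bond order in the IAO basis, by charge the IAO charge, at B3LYP-D3(BJ)/def2-SVP. The saddle point carries a bond order of 0.42 for C3-C1 at the transition state and a bond order of 0.39 for C6-O2. Within the four-carbon chain stand a bond order of 1.44 for C4-C8, a bond order of 1.37 for C3-C4 and a bond order of 1.44 for C8-C6. The carbonyl unit has a bond order of 1.43 for C1-O2. C3-C1 has covered 44% of the way to its product bond order, and C6-O2 has covered 40% of the way to its product bond order. The two bonds are thus more evenly advanced than in the forecaster's picture of one well formed and the other barely begun. On average the two forming bonds stand at 42% of their change in bond order. Along the path C3-C1 and C6-O2 change together, and the path has a single stage. The blind forecast that the transition state would be central holds: the saddle point is central.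

Charge also moves between the two molecules: partner A has given up 0.20 e of charge at the transition state, and partner B has taken up 0.20 e of charge at the transition state. Among the frontier orbitals, the gap from the HOMO of partner B to the LUMO of partner A at B3LYP-D3(BJ)/def2-SVP, 6.4 eV, is larger than the gap from the HOMO of partner A to the LUMO of partner B at B3LYP-D3(BJ)/def2-SVP, 4.9 eV.

What remains is the energy of the step. Here the level is ωB97M-V/def2-TZVP//B3LYP-D3(BJ)/def2-SVP in the gas phase, energies are told in free energy (harmonic, 1 M) and a barrier is measured from the separated molecules, save where something else is named. Reshaping the two molecules has its price: the electronic distortion energy of partner A at B3LYP-D3(BJ)/def2-SVP in the gas phase, 26.8 kcal/mol, is larger than that of partner B, 13.0 kcal/mol. Against that price stands an electronic interaction energy of -23.3 kcal/mol between the two distorted partners at the transition state at B3LYP-D3(BJ)/def2-SVP in the gas phase. Between the two ends of the step the calculation has a reaction energy of -11.4 kcal/mol at ωB97M-V/def2-TZVP//B3LYP-D3(BJ)/def2-SVP in the gas phase, in free energy (harmonic, 1 M), between the separate, relaxed molecules of the two sides. The electronic profile of the step has a 16.6 kcal/mol barrier at B3LYP-D3(BJ)/def2-SVP in the gas phase, in electronic energy, above the separated molecules. The step as a whole faces a 38.2 kcal/mol barrier at ωB97M-V/def2-TZVP//B3LYP-D3(BJ)/def2-SVP in the gas phase, in free energy (harmonic, 1 M), above the separated molecules. The blind forecast of 27.0 kcal/mol for the barrier in free energy (harmonic, 1 M) above the separated molecules at ωB97M-V/def2-TZVP//B3LYP-D3(BJ)/def2-SVP in the gas phase lies 11.2 kcal/mol under the calculated value.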